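Student: How high is the barrier for moving the allyl group from nitrogen to carbon in this enamine, and what does the transition state look like?

Let us begin with what the forecaster could see, and what not. It had the two structures, `C[N:3]([CH2:9][CH:8]=[CH2:1])[C:5](C1CCC1)=[CH2:7]` and `C/[N:3]=[C:5](\C1CCC1)[CH2:7][CH2:1][CH:8]=[CH2:9]`, the list of bonds that change, and the method that was going to be used. It saw no energy, no length and no bond order. So its reasoning had to start from the drawing alone, and that is also where we start.

Read the drawing with me. N3 carries a methyl group, the allyl chain that runs from C9 through C8 to C1, and the carbon C5. C5 bears the cyclobutyl ring and is double-bonded to the methylene end C7. In the product C7-C1 is a new bond and N3-C9 is lost. C5-N3 rises to a double bond, and so does C9-C8. C7-C5 drops to a single bond, and C8-C1 does likewise. The reacting atoms N3, C5, C7, C1, C8 and C9 form a ring of six atoms at the saddle point, and its shape is a chair.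

Now the forecast. The forecaster reasoned that the lone pair on nitrogen would push electron density onto C7 and make it a good nucleophilic end. It thought that the methyl group on nitrogen would strengthen this push, and it expected a barrier below those of the all-carbon and oxygen relatives for that reason. The cyclobutyl group was expected to be a spectator. The forecaster assumed that the unsubstituted allyl part would give no extra help to the breaking bond. For the geometry, the forecaster argued that the partial bond from nitrogen to carbon should stay rather short, and it expected the forming bond between the two carbons to be still long. The forecaster judged that chairs of this kind would be balanced, and it guessed a central transition state.

On to the calculation, taking geometry before energy. The optimised saddle point has C7-C1 measuring 2.17 Å at the transition state, against C7-C1 measuring 1.54 Å at the product end of the path. On this distance, the blind forecast of 2.25 Å for C7-C1 at the transition state came out 0.08 Å too long, which counts as a hit. The other partial bond starts from N3-C9 measuring 1.46 Å at the reactant end of the path, and at the top of the path one finds N3-C9 measuring 1.94 Å at the transition state. The forecast of 1.95 Å for N3-C9 came out 0.01 Å too long, which counts as a hit.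

Lengths tell where the atoms stand; how much bonding is left or already there is a separate question. A word on terms: by bond order is meant the Wiberg bond order in the IAO basis, by charge the IAO charge, at B3LYP-D3(BJ)/def2-SVP. The two partial bonds show a bond order of 0.40 for C7-C1 at the transition state and a bond order of 0.51 for N3-C9. Around the rest of the ring the computed values are a bond order of 1.38 for C5-N3, a bond order of 1.38 for C9-C8 and a bond order of 1.44 for C7-C5, and the sixth bond has a bond order of 1.50 for C8-C1. Expressed as progress, C7-C1 stands at 41% of its change in bond order, and N3-C9 stands at 48% of its change in bond order. For the pair, the two forming and breaking bonds have made 44% of their change in bond order on average. As to where on the path the saddle point lies, the blind forecast that the transition state would be central holds: this is a central transition state. About the course of the path itself, the path runs in one stage.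

That leaves your question about the height. The convention comes before the values: what follows is electronic energy at M06-2X/def2-TZVP on geometries from B3LYP-D3(BJ)/def2-SVP in the gas phase wherever nothing else is named, with each barrier counted from the minimum at the reactant end of the path. Between the two ends, the calculation gives a reaction energy in electronic energy between the minima at the two ends of the path at M06-2X/def2-TZVP//B3LYP-D3(BJ)/def2-SVP in the gas phase that comes to -6.1 kcal/mol. The climb to the chair comes out as a 38.4 kcal/mol barrier in electronic energy above the minimum at the reactant end of the path at M06-2X/def2-TZVP//B3LYP-D3(BJ)/def2-SVP in the gas phase. Set against that number, the blind forecast of 24.0 kcal/mol for the barrier in electronic energy above the minimum at the reactant end of the path at M06-2X/def2-TZVP//B3LYP-D3(BJ)/def2-SVP in the gas phase came out 14.4 kcal/mol too low.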